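How high is the barrier when this chloroketene meets this aldehyde, and how far does that number depend on the calculation behind it?

Start with the drawing and with the groups that sit on or next to the atoms that react: `O=[C:6]=[CH:7]Cl.C[Si](C)(C)OC[CH:1]=[O:4]>>C[Si](C)(C)OC[C@H:1]1[C@@H:7](Cl)[C:6](=O)[O:4]1`. As drawn, from left to right, this step is a [2+2] cycloaddition of a ketene with a carbonyl compound to a beta-lactone.

Take the ketene `O=[C:6]=[CH:7]Cl`. Its middle carbon, C6, carries two double bonds, one to the unlabelled oxygen and one to C7, and it bears no hydrogen. C7 is the other end of that carbon chain, and it bears one chlorine and one hydrogen.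

Now the aldehyde `C[Si](C)(C)OC[CH:1]=[O:4]`. C1 is double-bonded to O4 and bears one hydrogen and a methylene group. That methylene group is the neighbour of the reacting carbon, and it carries an ether oxygen, which in turn carries a trimethylsilyl group. Nothing in this side chain changes in the step.

Two bonds form. C7-C1 forms between the chlorine-bearing carbon of the ketene and the aldehyde carbon. C6-O4 forms between the middle carbon of the ketene and the aldehyde oxygen. C7-C6 drops to a single bond, and C1-O4 drops to a single bond.

The product `C[Si](C)(C)OC[C@@H:1]1[O:4][C:6](=O)[C@@H:7]1Cl` holds a new four-membered ring of three carbons and one oxygen. In that ring, C6 is the carbonyl carbon, still double-bonded to its unlabelled oxygen, and O4 links C6 to C1. C7 bears the chlorine and one hydrogen, C1 bears one hydrogen and the side chain, and each of these two carbons is drawn as a stereocentre.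

Counted from the separated molecules: electronic energies, gas phase, geometries from B3LYP-D3(BJ)/def2-SVP throughout. The barrier of this step: 16.6 kcal/mol at M06-2X/def2-TZVP; 15.7 kcal/mol at ωB97M-V/def2-TZVP; the move, -0.9 kcal/mol. Eight of ten of the 357 steps of its class computed alike show a move between -1.3 kcal/mol and 0.0 kcal/mol, with a median of -0.9 kcal/mol: this step lies inside that span. What to allow for on a next step of this class computed alike: 0.9 kcal/mol around the barrier at M06-2X/def2-TZVP with the class's median added, as in eight of ten or more of these steps. Held against this step: the sum, 15.7 kcal/mol, lies 0.0 kcal/mol from the barrier at ωB97M-V/def2-TZVP, 15.7 kcal/mol: inside the allowance.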